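Start with the bonds, and read them off the step as drawn: `Clc1ccc([N:1]=[N+:6]=[N-:2])cc1.C/[CH:5]=[CH:8]\[N+](=O)[O-]>>C[C@@H:5]1[N:1](c2ccc(Cl)cc2)[N:6]=[N:2][C@@H:8]1[N+](=O)[O-]`. N1-C5 is a new bond, and N2-C8 is a new bond. C5-C8 and N1-N6 each drop to a single bond, and no bond breaks outright. Which atoms are these? N1 is the nitrogen of the azide that carries the chlorophenyl ring, N2 is its free end, and N6 sits between them. On the other partner, C5 carries the methyl group and C8 carries the nitro group. The product holds a five-membered ring of three nitrogens and two carbons.

The step drawn here, read from left to right, is a 1,3-dipolar cycloaddition of an azide to an alkene.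

So how high is the barrier of this step? A fair question, but which barrier do you mean? One saddle point can be quoted as several numbers, all of them correct. You have to ask each number what kind of energy it is, what level of theory it comes from and what medium it belongs to.

Let us fix a starting point. Here the level is ωB97M-V/def2-TZVP//B3LYP-D3(BJ)/def2-SVP in the gas phase, energies are told in electronic energy and a barrier is measured from the separated molecules, save where something else is named. The calculation puts the saddle point behind a 17.4 kcal/mol barrier at ωB97M-V/def2-TZVP//B3LYP-D3(BJ)/def2-SVP in the gas phase, in electronic energy, above the separated molecules.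

Now walk along the kinds of energy. What do the zero-point vibrations do? You arrive at an 18.6 kcal/mol barrier at ωB97M-V/def2-TZVP//B3LYP-D3(BJ)/def2-SVP in the gas phase, in electronic energy with zero-point energy, above the separated molecules. Enthalpy is the next stop. The enthalpy of activation is the difference in enthalpy between the transition state and the separated reactants. For this step you get an 18.0 kcal/mol barrier at ωB97M-V/def2-TZVP//B3LYP-D3(BJ)/def2-SVP in the gas phase, in enthalpy, above the separated molecules.

And what does free energy make of it? The harmonic treatment gives a 31.8 kcal/mol barrier at ωB97M-V/def2-TZVP//B3LYP-D3(BJ)/def2-SVP in the gas phase, in free energy (harmonic, 1 atm), above the separated molecules. Swap in the treatment of low modes and you read a 32.7 kcal/mol barrier at ωB97M-V/def2-TZVP//B3LYP-D3(BJ)/def2-SVP in the gas phase, in free energy (low modes after Grimme, 1 atm), above the separated molecules. What about the standard state? Go over to the other one and the two treatments stand at a 29.9 kcal/mol barrier at ωB97M-V/def2-TZVP//B3LYP-D3(BJ)/def2-SVP in the gas phase, in free energy (harmonic, 1 M), above the separated molecules and a 30.8 kcal/mol barrier at ωB97M-V/def2-TZVP//B3LYP-D3(BJ)/def2-SVP in the gas phase, in free energy (low modes after Grimme, 1 M), above the separated molecules.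

Now hold the geometries still and change the level of theory. What happens to the bare electronic barrier? On the geometries optimised at B3LYP-D3(BJ)/def2-SVP, the saddle point's and those of the minima on both sides, the barrier in electronic energy above the separated molecules in the gas phase comes to 12.2 kcal/mol at B3LYP-D3(BJ)/def2-SVP, 20.0 kcal/mol at M06-2X/def2-TZVP, 14.8 kcal/mol at PBE0-D3(BJ)/def2-TZVP, 16.6 kcal/mol at ωB97X-D/6-311+G(d,p) and 17.4 kcal/mol at ωB97M-V/def2-TZVP. Next, measure the other levels against the one that made the geometries. Take them in turn. First, with B3LYP-D3(BJ)/def2-SVP as the reference, M06-2X/def2-TZVP//B3LYP-D3(BJ)/def2-SVP gives a barrier, counted from the separated molecules, that is 7.8 kcal/mol higher, in electronic energy in the gas phase. Then, with B3LYP-D3(BJ)/def2-SVP as the reference, PBE0-D3(BJ)/def2-TZVP//B3LYP-D3(BJ)/def2-SVP gives a barrier, counted from the separated molecules, that is 2.6 kcal/mol higher, in electronic energy in the gas phase. And last, with B3LYP-D3(BJ)/def2-SVP as the reference, ωB97X-D/6-311+G(d,p)//B3LYP-D3(BJ)/def2-SVP gives a barrier, counted from the separated molecules, that is 4.4 kcal/mol higher, in electronic energy in the gas phase.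

One question remains: does a continuum around the molecules touch the barrier? Take one solvent to begin with. At B3LYP-D3(BJ)/def2-SVP, in electronic energy, a conductor-like polarizable continuum model of acetonitrile in place of the gas phase moves the barrier, counted from the separated molecules, by 0.5 kcal/mol: the two values count as about the same. Then, at B3LYP-D3(BJ)/def2-SVP, in electronic energy, the SMD (solvation model based on density) continuum model of acetonitrile in place of the gas phase moves the barrier, counted from the separated molecules, by 0.5 kcal/mol: the two values count as about the same. Now the other solvent. At B3LYP-D3(BJ)/def2-SVP, in electronic energy, a conductor-like polarizable continuum model of toluene in place of the gas phase moves the barrier, counted from the separated molecules, by 0.3 kcal/mol: the two values count as about the same. Then, at B3LYP-D3(BJ)/def2-SVP, in electronic energy, the SMD (solvation model based on density) continuum model of toluene in place of the gas phase moves the barrier, counted from the separated molecules, by 0.3 kcal/mol: the two values count as about the same.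

Where does the step lead, once the ring is shut?

The path ends in a -17.2 kcal/mol reaction energy at B3LYP-D3(BJ)/def2-SVP in the gas phase, in electronic energy, between the minima at the two ends of the path.

The ring closes with a -22.8 kcal/mol reaction energy at ωB97M-V/def2-TZVP//B3LYP-D3(BJ)/def2-SVP in the gas phase, in electronic energy, between the minima at the two ends of the path.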